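`Br/[CH:9]=[CH:2]/[CH:3]=[CH2:7].CN1C(=O)[CH:4]=[CH:6]C1=O`

Bromine sits on C9, one end of the diene `Br/[CH:9]=[CH:2]/[CH:3]=[CH2:7]`, and the other end, C7, is a plain methylene carbon. Between them lie C2 and C3, each carrying one hydrogen. The partner `CN1C(=O)[CH:4]=[CH:6]C1=O` is a five-membered ring with a methyl group on nitrogen. Its two alkene carbons, C4 and C6, each bear one hydrogen and each stand next to a carbonyl group. As drawn, the ring itself does not tell C4 from C6; the labels record which end of the diene each one meets.

Which bonds change? Two new bonds form, C7-C4 and C9-C6, as the whole reaction shows: `Br/[CH:9]=[CH:2]/[CH:3]=[CH2:7].CN1C(=O)[CH:4]=[CH:6]C1=O>>CN1C(=O)[C@H:4]2[CH2:7][CH:3]=[CH:2][C@H:9](Br)[C@H:6]2C1=O`. C3-C2 rises to a double bond. C7-C3 drops to a single bond, C2-C9 drops to a single bond and C4-C6 drops to a single bond. At the transition state the reacting atoms form a ring of six atoms.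

Where, then, is the fork? Both paths share this one list of bonds, and they go by name. The exo path ends in `CN1C(=O)[C@H:6]2[C@H:4]([CH2:7][CH:3]=[CH:2][C@@H:9]2Br)C1=O`, the endo path in `CN1C(=O)[C@@H:6]2[C@H:9](Br)[CH:2]=[CH:3][CH2:7][C@@H:4]2C1=O`. The two drawn products differ in the configuration at C9.

Which of them should have the lower barrier? With two carbonyl groups on a ring partner, one would expect the endo path to gain from overlap between the carbonyl carbons and the inner diene carbons C2 and C3. The forecaster reasoned that attraction between the two molecules would add to this in the gas phase. Contact between the bromine on C9 and the carbonyl group next to C6 should eat into that gain. The forecaster judged that this contact would be more attractive than repulsive at the distance of the transition state. The forecaster expected that the endo path would have the lower barrier, and that the gap would be smaller than for a diene without bromine. What follows is electronic energy at ωB97M-V/def2-TZVP on geometries from B3LYP-D3(BJ)/def2-SVP in the gas phase wherever nothing else is named, with each barrier counted from the separated molecules. The blind forecast that the endo path would have the lower barrier holds: the barrier in electronic energy above the separated molecules at ωB97M-V/def2-TZVP//B3LYP-D3(BJ)/def2-SVP in the gas phase on the exo path, 16.3 kcal/mol, is higher than that on the endo path, 13.2 kcal/mol. As for the size of the separation, the blind forecast of 1.5 kcal/mol for the gap by which the endo path would lie below the other, both barriers taken in electronic energy above the separated molecules at ωB97M-V/def2-TZVP//B3LYP-D3(BJ)/def2-SVP in the gas phase, came out 1.6 kcal/mol too small, which counts as a hit.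

What do the two transition states look like? In the calculation, C7-C4 at the exo transition state, 2.20 Å, is shorter than C9-C6, 2.36 Å. On the other path, C7-C4 at the endo transition state, 2.18 Å, is shorter than C9-C6, 2.35 Å.

How far have the new bonds come on each path? By bond order is meant the Wiberg bond order in the IAO basis, at B3LYP-D3(BJ)/def2-SVP. On this measure and on the distances, the two paths are about the same in the C7-C4 distance, the C9-C6 distance, the share of its change in bond order that C7-C4 has made and the share of its change in bond order that C9-C6 has made, all at the transition state. The position along the reaction can be stated for the pair: the transition state is early in both paths.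

With both structures in view, what is the verdict between the paths? The endo path is favoured over the exo path, of the paths computed, and the barrier in electronic energy above the separated molecules at ωB97M-V/def2-TZVP//B3LYP-D3(BJ)/def2-SVP in the gas phase of the endo path lies 3.1 kcal/mol below that of the exo path.

What do the barriers look like at the level of the geometries? The barrier in electronic energy above the separated molecules at B3LYP-D3(BJ)/def2-SVP in the gas phase on the endo path, 6.2 kcal/mol, is lower than that on the exo path, 9.3 kcal/mol.

One question remains, and it concerns the far side of each path, the two products. The reaction energy in electronic energy between the separate, relaxed molecules of the two sides at ωB97M-V/def2-TZVP//B3LYP-D3(BJ)/def2-SVP in the gas phase on the endo path, -50.3 kcal/mol, is higher than that on the exo path, -52.3 kcal/mol.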